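The question is what barrier and what transition state belong to the step `C1CC([C:5]2=[CH:4][C:6](=[O:9])[C:10](=[O:8])[O:1]2)C1>>C1CC([C:5]([CH:4]=[C:6]=[O:9])=[O:1])C1.[C-:10]#[O+:8]`. The forecaster thought that C10 would lose both of its ring bonds at once and leave with O8 as the free diatomic. The step drawn here, read from left to right, is a loss of carbon monoxide from a furan-2,3-dione to an alpha-oxoketene.

The ring of the reactant has five atoms: O1, C5, C4, C6 and C10. C10 carries O8, C6 carries O9, and C5 carries the cyclobutyl group. As drawn, O1-C10 and C10-C6 break, O1-C5 and C6-C4 each rise to a double bond, C10-O8 rises to a triple bond, and C4-C5 drops to a single bond.

The forecaster reasoned that nothing new would form between the remaining atoms, so the barrier would be set by how cheaply the two bonds at C10 could be loosened. The forecaster judged the cyclobutyl group on C5 too remote from C10 to take more than a little off that barrier. The forecaster expected O1-C10 to be the weaker and more polar of the two bonds, and it expected O1-C10 to end up somewhat longer than C10-C6 at the transition state. It reasoned that both bonds would be stretched beyond bonding distance yet would stop short of being severed, and it expected a central transition state.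

Now to the energies: unless something else is named, an energy here is a free energy (harmonic, 1 atm) at PBE0-D3(BJ)/def2-TZVP on geometries from B3LYP-D3(BJ)/def2-SVP in the gas phase, and a barrier is counted from the reactant at its lowest located minimum. Between the two sides of the step the calculation finds a reaction energy of 7.9 kcal/mol in free energy (harmonic, 1 atm) between the separate, relaxed molecules of the two sides at PBE0-D3(BJ)/def2-TZVP//B3LYP-D3(BJ)/def2-SVP in the gas phase. The step itself has a barrier in free energy (harmonic, 1 atm) above the reactant at its lowest located minimum at PBE0-D3(BJ)/def2-TZVP//B3LYP-D3(BJ)/def2-SVP in the gas phase that comes to 29.1 kcal/mol. The blind forecast of 29.0 kcal/mol for the barrier in free energy (harmonic, 1 atm) above the reactant at its lowest located minimum at PBE0-D3(BJ)/def2-TZVP//B3LYP-D3(BJ)/def2-SVP in the gas phase came out 0.1 kcal/mol too low, which counts as a hit.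

The optimised saddle point has a single imaginary frequency of 274i cm-1. In the calculation the carbon-oxygen bond goes from O1-C10 at 1.39 Å at the reactant end of the path to O1-C10 at 2.06 Å at the transition state. The forecast of 2.05 Å for O1-C10 came out 0.01 Å too short, which counts as a hit. The carbon-carbon bond goes from C10-C6 at 1.56 Å at the reactant end of the path to C10-C6 at 2.07 Å at the transition state. The forecast of 1.90 Å for C10-C6 came out 0.17 Å too short.

The next question is how charges and bonds stand at this point. The bond orders are of Wiberg's kind, in the IAO basis and the charges are IAO charges, at B3LYP-D3(BJ)/def2-SVP. On C10 the path runs from a charge of 0.47 e on C10 at the reactant end of the path to a charge of 0.27 e on C10 at the transition state. On O1 it runs from a charge of -0.32 e on O1 at the reactant end of the path to a charge of -0.40 e on O1 at the transition state. The two breaking bonds show an O1-C10 bond order of 0.26 and a C10-C6 bond order of 0.37. The structure also has an O1-C5 bond order of 1.59, a C6-C4 bond order of 1.45 and a C10-O8 bond order of 2.38. The remaining two bonds show a C4-C5 bond order of 1.20 and an O9-C6 bond order of 1.94. O1-C10 stands at 75% of its change in bond order, and C10-C6 stands at 58% of its change in bond order. The two breaking bonds have made 66% of their change in bond order on average. The blind forecast that the transition state would be central does not hold: the transition state is late. For steps of this kind the more reliable ωB97M-V/def2-TZVP puts the reaction energy about 11 kcal/mol lower than PBE0-D3(BJ)/def2-TZVP does, which would make it about -3 kcal/mol in free energy for this step.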